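`Br[C:3]#[N+:1][O-:6].C[C:4]1=[CH:2]CCCC1=O>>C[C@@:4]12C(=O)CCC[C@@H:2]1[O:6][N:1]=[C:3]2Br`

`N#C[C:3]#[N+:1][O-:6].C[C:4]1=[CH:2]CCCC1=O>>C[C@:4]12C(=O)CCC[C@H:2]1[O:6][N:1]=[C:3]2C#N`

The two reactions shown share their class: either one, taken from left to right as drawn, is a 1,3-dipolar cycloaddition of a nitrile oxide to an alkene.

A single change separates the two: the bromo member carries a bromine atom on C3 of the nitrile oxide, and the cyano member carries a cyano group, joined through its own carbon, on that same C3. In each member the left-hand side holds two separate molecules: the nitrile oxide, a chain of C3, N1 and O6 with a positive formal charge on N1 and a negative one on O6, and a six-membered ring ketone whose C4-C2 double bond has a methyl group on C4. The right-hand side of each member is one molecule, in which a new five-membered ring of C3, C4, C2, O6 and N1 is fused to the six-membered ring along C4-C2. Two bonds form, C3-C4 and O6-C2. C3-N1 is a triple bond on the left-hand side and a double bond on the right-hand side, C4-C2 drops to a single bond, and the formal charges on N1 and O6 are gone. No connection between atoms is lost. C3 is itself an atom whose bonds change, so the bromine of the bromo member and the cyano group of the cyano member stand directly on such an atom, on both sides of the reaction.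

At neither level is a structure relaxed again: reactants and products stand as optimised at B3LYP-D3(BJ)/def2-SVP; what is compared throughout is the electronic reaction energy in the gas phase; one definition serves both members: right-hand side less left-hand side, taken between the separate, relaxed molecules of the two sides; lower means more negative or less positive, and a lower member is named only where the two differ by more than 1.0 kcal/mol.

At M06-2X/def2-TZVP, -48.8 kcal/mol is computed as the reaction energy of the bromo member, -42.9 kcal/mol as that of the cyano member; the difference comes to 5.9 kcal/mol, and the lower value belongs to the bromo member.

The bromo member has a reaction energy of -53.4 kcal/mol at ωB97M-V/def2-TZVP, the cyano member one of -47.6 kcal/mol: the bromo member is lower in reaction energy by 5.8 kcal/mol.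

Subtracting the bromo member's reaction energy from the cyano member's gives the energy of a formal exchange: the cyano member's reaction forwards, the bromo member's backwards.

The step from M06-2X/def2-TZVP to ωB97M-V/def2-TZVP changes the reaction energy of the bromo member by -4.6 kcal/mol and that of the cyano member by -4.7 kcal/mol; the difference reads +5.9 kcal/mol at M06-2X/def2-TZVP and +5.8 kcal/mol at ωB97M-V/def2-TZVP and so changes by 0.1 kcal/mol.

The count for this class covers 865 pairs built from 961 reactions: one reaction energy shifts by 4.3 kcal/mol and a pair's difference by 0.3 kcal/mol (median sizes); in eight pairs out of ten the difference changes by 0.7 kcal/mol at most; ranking is possible at M06-2X/def2-TZVP for 595 pairs: at ωB97M-V/def2-TZVP the ranking comes out the same in 561, opposite in none, too close to call in 34; this pair was itself counted.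

If a further pair from the class is to be judged, the difference at ωB97M-V/def2-TZVP can be put equal to the one at M06-2X/def2-TZVP, a rule that is off by 0.7 kcal/mol or less eight times out of ten; of the 595 ranked pairs the ranking survives in 561; the 0.3 kcal/mol of a difference compares with 4.3 kcal/mol for a reaction energy on its own: at least double; the accuracy of either level is not what these counts test.

This pair's own difference changes by 0.1 kcal/mol between the two settings, within the rule's 0.7 kcal/mol; the bromo member stays the lower member, at M06-2X/def2-TZVP and at ωB97M-V/def2-TZVP.

How often such an estimate holds was counted on some computed cases of the class; for further cases it may hold less often.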